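A: Which bonds change when this four-membered ring opens, and how high is the barrier?

B: Let us read it off the drawing, `CO[C@@H:6]1[C:5](=O)[CH:3]=[C:2]1c1cccnc1>>CO/[CH:6]=[C:2](/c1cccnc1)[CH:3]=[C:5]=O`. The ring on the left is made of four carbons and carries a ketone, so the reactant is a cyclobutenone. C6 is the saturated ring carbon, and it bears a methoxy group and one hydrogen. Bonded to C6 is C5, the ketone carbon with its double-bonded oxygen. C5 is also bonded to C3, which bears one hydrogen and is double-bonded to C2. C2 bears the pyridine ring, attached through a ring carbon that has one further carbon between it and the ring nitrogen. C2 is also singly bonded to C6, which completes the ring. The methoxy group and the pyridine ring therefore stand on neighbouring ring atoms, and the ketone carbon sits beside the methoxy-bearing carbon.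

Now read the right side. The ring is gone, and the same carbons form an open chain in the sequence C6, C2, C3, C5. C6 still bears the methoxy group and its hydrogen, C2 still bears the pyridine ring, and C5 still bears its oxygen, now as the end of a ketene. Reactant and product are isomers, with no atom arriving or leaving.

Go through the changes bond by bond. C5-C6 breaks, and that opens the ring. C5-C3 rises to a double bond. C2-C6 rises to a double bond. C3-C2 drops to a single bond. All four changes belong to the same step, which turns the cyclobutenone into a vinylketene.

Each number in a solvent rests on single points at the gas-phase geometries, in electronic energy at B3LYP-D3(BJ)/def2-SVP, and is set against the gas phase; the barrier is counted from the minimum at the reactant end of the path; up to 0.5 kcal/mol counts as about the same. For this ring opening the calculation finds a barrier of 33.1 kcal/mol in the gas phase. In the conductor-like model acetonitrile raises the barrier by 1.0 kcal/mol and toluene raises it by 0.6 kcal/mol. In SMD acetonitrile raises the barrier by 1.3 kcal/mol and toluene raises it by 1.0 kcal/mol. The conductor-like model and SMD lie within 0.5 kcal/mol of each other in the barrier, for each solvent. Charges are IAO charges. The labelled atoms are the ring carbons as drawn, C2, C3, C5 and C6: C5-C6 breaks, C5-C3 and C2-C6 rise to double bonds, and C3-C2 drops to a single bond. The labelled atoms bear about as much charge, whatever its sign, at the transition state as at the reactant end of the path. Take 100 steps computed alike whose labelled atoms bear about as much charge, signs aside, at the transition state: acetonitrile in the conductor-like model lowers the barrier in 51 of them, leaves it about the same in 33 and raises it in 16; this step is among the 16 with the higher barrier; in SMD acetonitrile raises this step's barrier.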